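In `C[N-:1][N+:8]#[C:5]C(F)(F)F.[CH:4]#[CH:3]>>C[n:1]1[n:8][c:5](C(F)(F)F)[cH:4][cH:3]1`, two bonds have to be made, C5-C4 and N1-C3. As drawn, from left to right, this step is a 1,3-dipolar cycloaddition of a nitrile imine to an alkyne. No bond has to be broken outright. On the left stand two separate molecules. The first, `C[N-:1][N+:8]#[C:5]C(F)(F)F`, is a short open chain: a methyl group sits on N1, which carries a formal negative charge; next comes N8, which carries a formal positive charge; then comes C5, tied to N8 by a triple bond and bearing a trifluoromethyl group. The second, `[CH:4]#[CH:3]`, is acetylene, the smallest alkyne: C3 and C4 are joined by a triple bond, with one hydrogen on each carbon. On the right stands a single molecule, `C[n:1]1[cH:3][cH:4][c:5](C(F)(F)F)[n:8]1`, a neutral pyrazole. Its ring of five atoms runs N1, N8, C5, C4, C3, and the two new bonds close it. The formal charges of the left side are gone. C5-N8 and C4-C3, drawn as triple bonds on the left, are ring bonds on the right. N8 ends up with no group of its own, only its two ring neighbours.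

The geometries come from B3LYP-D3(BJ)/def2-SVP and stay the same at both levels; the comparison is of electronic energies in the gas phase; each reaction energy is taken between the separate, relaxed molecules of the two sides. For this step the calculation gives a reaction energy of -119.0 kcal/mol at B3LYP-D3(BJ)/def2-SVP and of -110.3 kcal/mol at B3LYP-D3(BJ)/def2-TZVP, a shift of +8.7 kcal/mol. For this class (384 counted steps), the median shift is +8.7 kcal/mol and eight of ten fall between +7.9 kcal/mol and +10.2 kcal/mol; among those counted, this step lies inside that span. With a further step of this class in hand, add 8.7 kcal/mol to its reaction energy at B3LYP-D3(BJ)/def2-SVP to estimate the one at B3LYP-D3(BJ)/def2-TZVP, with a margin of 1.5 kcal/mol (how far the span above reaches from its median); that margin is on the change of level alone. Worked on this step, -119.0 kcal/mol plus 8.7 kcal/mol makes -110.3 kcal/mol: the value at B3LYP-D3(BJ)/def2-TZVP, to the tenth.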